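The forecaster thought at once of the acetyl group on the diazo carbon. Here is the drawing it looked at, with labels on the reacting atoms: `CC(=O)[CH:5]=[N+:4]=[N-:6].c1coc([C:2]#[CH:9])n1>>CC(=O)[C@H:5]1[N:4]=[N:6][CH:9]=[C:2]1c1ncco1`. The step drawn here, read from left to right, is a 1,3-dipolar cycloaddition of a diazo compound to an alkyne. Partner A is `CC(=O)[CH:5]=[N+:4]=[N-:6]`, which bears N4, C5 and N6, and partner B is `[CH:9]#[C:2]c1ncco1`, which bears C2 and C9.

Read the drawing with me, and keep it in front of you, since every number to come belongs to one of these atoms. C5 carries one hydrogen and the acetyl group, and the drawing joins it by a double bond to N4. N4 bears the formal positive charge, and N6, the terminal nitrogen, bears the formal negative charge. On the other partner, C2 carries the oxazolyl ring and C9 is the terminal alkyne carbon with its one hydrogen. Which bonds must form? C5-C2 and N6-C9, two new bonds between the partners. The product holds a ring of five atoms. Walk round it and you meet C5, N4, N6, C9 and C2. In that ring C5-N4 drops to a single bond, and C2-C9, a triple bond in partner B, is drawn as a double bond. C5 keeps the acetyl group and C2 keeps the oxazolyl ring.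

Now think along with the forecaster, with no number in hand. What should the acetyl group do? The forecaster reasoned that it would withdraw electron density from the dipole. It reasoned that this would make the dipole less nucleophilic. And the other partner? The forecaster thought that the oxazolyl ring would conjugate with the triple bond and pull density toward C2. It judged that the alkyne would stay only mildly polarized. The forecaster expected a barrier above that of a dipole with no acyl group. It expected a barrier below that of an unactivated alkyne, since the ring on C2 should stabilize the developing bond there. How should the two forming bonds compare at the transition state? The forecaster argued that the polarization should favour C5-C2, and that N6-C9 would be the longer of the two. It concluded that the transition state would be early in the bond-forming sense. Write your own estimate down now, in words, before you read on.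

Now to the calculation. What do the frontier orbitals of the separate partners look like? Partner A has the HOMO of partner A at -6.9 eV at B3LYP-D3(BJ)/def2-SVP and the LUMO of partner A at -2.2 eV at B3LYP-D3(BJ)/def2-SVP. Partner B has the HOMO of partner B at -6.8 eV at B3LYP-D3(BJ)/def2-SVP and the LUMO of partner B at -1.3 eV at B3LYP-D3(BJ)/def2-SVP. Which pairing of orbitals lies closer? The gap from the HOMO of partner B to the LUMO of partner A at B3LYP-D3(BJ)/def2-SVP, 4.6 eV, is smaller than the gap from the HOMO of partner A to the LUMO of partner B at B3LYP-D3(BJ)/def2-SVP, 5.5 eV.

How many stages does the path pass through? The path has a single stage. At its top the reacting atoms form a ring of five atoms, and the carbonyl group on C5 is s-trans, with its oxygen on the side of its bond to C5 away from the double bond C5-N4.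

How high is that top? What follows is electronic energy at ωB97M-V/def2-TZVP on geometries from B3LYP-D3(BJ)/def2-SVP in the gas phase, with each barrier counted from the complex of the two partners, wherever nothing else is named. On the geometries optimised at B3LYP-D3(BJ)/def2-SVP, the saddle point's and those of the minima on both sides, the barrier in electronic energy above the complex of the two partners in the gas phase comes to 20.8 kcal/mol at B3LYP-D3(BJ)/def2-SVP, 19.4 kcal/mol at B3LYP-D3(BJ)/6-31G(d), 19.1 kcal/mol at PBE0-D3(BJ)/def2-SVP, 24.5 kcal/mol at ωB97X-D/def2-TZVP and 22.5 kcal/mol at ωB97M-V/def2-TZVP. The blind forecast of 17.5 kcal/mol for the barrier in electronic energy above the complex of the two partners at ωB97M-V/def2-TZVP//B3LYP-D3(BJ)/def2-SVP in the gas phase came out 5.0 kcal/mol too low.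

What lies at the other end of the climb? The whole step comes with a -46.6 kcal/mol reaction energy in electronic energy between the minima at the two ends of the path at ωB97M-V/def2-TZVP//B3LYP-D3(BJ)/def2-SVP in the gas phase.

Go back to the top of the path, where you can measure the two new bonds. The saddle point has C5-C2 measuring 2.23 Å at the transition state. The forecast of 2.25 Å for C5-C2 came out 0.02 Å too long, which counts as a hit. Across the ring you find N6-C9 measuring 2.22 Å. The forecast of 2.50 Å for N6-C9 came out 0.28 Å too long.

The bond orders are of Wiberg's kind, in the IAO basis and the charges are IAO charges, at B3LYP-D3(BJ)/def2-SVP. With those in hand, how far has each bond come? The bond order of C5-C2 at the transition state, 0.30, and that of N6-C9, 0.31, are about the same. Among the bonds of the two partners you read C5-N4 with a bond order of 1.28 at the transition state, C2-C9 with a bond order of 2.45 and N4-N6 with a bond order of 2.28. Measured against the whole path, C5-C2 stands at 29% of its change in bond order, and N6-C9 stands at 27% of its change in bond order. On average the two forming bonds stand at 28% of their change in bond order. The blind forecast that the transition state would be early holds: the transition state is early.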